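`CC[N+:9](=[CH2:2])[C-:1](C#N)[C:3](C1CC1)=[O:8]`

How much can the group on C3 change a ring closure whose one new bond, C2-O8, does not touch C3? Start with the cyclopropyl member, `CC[N+:9](=[CH2:2])[C-:1](C#N)[C:3](C1CC1)=[O:8]>>CC[N:9]1[CH2:2][O:8][C:3](C2CC2)=[C:1]1C#N`. The trifluoromethyl member is drawn alike, `CC[N+:9](=[CH2:2])[C-:1](C#N)[C:3](C(F)(F)F)=[O:8]>>CC[N:9]1[CH2:2][O:8][C:3](C(F)(F)F)=[C:1]1C#N`. In each, C2, the methylene end on N9, bonds to O8, the carbonyl oxygen. C3-O8 drops to a single bond, N9-C2 drops to a single bond, and C1-C3 rises to a double bond. The product of the cyclopropyl member, `CC[N:9]1[CH2:2][O:8][C:3](C2CC2)=[C:1]1C#N`, holds a five-membered ring. Everything else in the two reactants is alike, the ethyl group on N9 and the cyano group on C1 included. The change sits on C3, an atom that gains no new partner and loses none, yet it stands next to O8, the atom that takes up the new bond, and next to C1 as well.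

Three things have to be known before anyone speaks of an effect. Does the barrier differ between the members? Does the transition state differ in how far the new bond has come? Does the step end at the same place?

An energy is needed now, and its terms have to be fixed beforehand: here the level is ωB97M-V/def2-TZVP//B3LYP-D3(BJ)/def2-SVP in the gas phase, energies are told in electronic energy and a barrier is measured from the reactant at its lowest located minimum, save where something else is named. On the barrier itself, from the trifluoromethyl member to the cyclopropyl member the barrier in electronic energy above the reactant at its lowest located minimum at ωB97M-V/def2-TZVP//B3LYP-D3(BJ)/def2-SVP in the gas phase goes down by 1.1 kcal/mol, from 8.6 kcal/mol to 7.5 kcal/mol.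

A barrier is one number for each member; the structures at the saddle point still have to be looked at. The bond to ask about is C2-O8, the one bond the drawing requires to form, and it ends on the atom next to the changed group. Its progress needs a scale: the bond orders are of Wiberg's kind, in the IAO basis, at B3LYP-D3(BJ)/def2-SVP. At the two saddle points, the share of its change in bond order that C2-O8 has made at the transition state of the trifluoromethyl member, 38%, and that at the transition state of the cyclopropyl member, 37%, are about the same. As for the place of each saddle point on the path, the transition state is early in both members.

Where does each step end? The cyclopropyl member comes to a reaction energy of -7.3 kcal/mol in electronic energy between the reactant and the product, each at its lowest located minimum at ωB97M-V/def2-TZVP//B3LYP-D3(BJ)/def2-SVP in the gas phase for the cyclopropyl member. The trifluoromethyl member comes to a reaction energy of -6.3 kcal/mol in electronic energy between the reactant and the product, each at its lowest located minimum at ωB97M-V/def2-TZVP//B3LYP-D3(BJ)/def2-SVP in the gas phase for the trifluoromethyl member.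

One test remains for a sceptic: how far does the comparison of barriers hang on the method behind the energy? The barrier in electronic energy above the reactant at its lowest located minimum at B3LYP-D3(BJ)/def2-SVP in the gas phase for the trifluoromethyl member, 10.2 kcal/mol, and that for the cyclopropyl member, 9.5 kcal/mol, are about the same.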